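`C[C:6](=[O:9])[O:8][CH2:4][CH2:2]CC#N`

C4 is a methylene that carries the acetate oxygen O8. C2 stands next to it, bears H2 and holds the cyanomethyl arm, with the cyano group one carbon away from C2. C6 is the acetyl carbon, and O9 is its carbonyl oxygen. The reaction as drawn: `C[C:6](=[O:9])[O:8][CH2:4][CH2:2]CC#N>>C[C:6]([OH:9])=[O:8].N#CC[CH:2]=[CH2:4]`. The step drawn here, read from left to right, is an ester pyrolysis (syn elimination of an acid from a carboxylic or carbonic ester).

Reading the drawing, H2-O9 forms, H2-C2 breaks and C4-O8 breaks. C2-C4 rises to a double bond, O8-C6 rises to a double bond, and C6-O9 drops to a single bond. At the transition state the reacting atoms form a ring of six atoms: O9, C6, O8, C4, C2 and H2.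

Now the barrier from the structures alone. The forecaster reasoned that C4 carried only hydrogens and could give no alkyl help to a positive charge developing there. It reasoned that the cyano group sat one carbon removed from C2 and would only slightly acidify H2. The forecaster expected the ring to be barely perturbed and expected the substrate to act like a simple primary alkyl acetate.

Then the energy of the whole step. The forecaster reasoned that a carbon-oxygen bond and a carbon-hydrogen bond would be traded for an oxygen-hydrogen bond and the pi part of a carbon-carbon double bond. It expected that trade to be uphill in electronic energy. The forecaster expected no extra stabilization from the product alkene, which it judged monosubstituted and out of conjugation with the cyano group.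

Convention for these notes: unless something else is named, an energy here is an electronic energy at ωB97M-V/def2-TZVP on geometries from B3LYP-D3(BJ)/def2-SVP in the gas phase, and a barrier is counted from the reactant at its lowest located minimum. The step faces a 52.5 kcal/mol barrier in electronic energy above the reactant at its lowest located minimum at ωB97M-V/def2-TZVP//B3LYP-D3(BJ)/def2-SVP in the gas phase. As for the climb, the blind forecast of 46.0 kcal/mol for the barrier in electronic energy above the reactant at its lowest located minimum at ωB97M-V/def2-TZVP//B3LYP-D3(BJ)/def2-SVP in the gas phase lies 6.5 kcal/mol under the calculated value.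

Now the other levels: with the saddle point and the minima on both sides kept as optimised at B3LYP-D3(BJ)/def2-SVP, the barrier in electronic energy above the reactant at its lowest located minimum in the gas phase comes to 49.3 kcal/mol at B3LYP-D3(BJ)/def2-SVP, 52.5 kcal/mol at B3LYP/6-31G(d), 51.9 kcal/mol at B3LYP-D3(BJ)/6-31G(d), 48.4 kcal/mol at B3LYP-D3(BJ)/def2-TZVP and 52.5 kcal/mol at ωB97M-V/def2-TZVP. Each shift comes next, counted against the level that produced the geometries. Taken one at a time, in electronic energy in the gas phase, the change from B3LYP-D3(BJ)/def2-SVP to B3LYP/6-31G(d)//B3LYP-D3(BJ)/def2-SVP raises the barrier, counted from the reactant at its lowest located minimum, by 3.2 kcal/mol. Next, in electronic energy in the gas phase, the change from B3LYP-D3(BJ)/def2-SVP to B3LYP-D3(BJ)/6-31G(d)//B3LYP-D3(BJ)/def2-SVP raises the barrier, counted from the reactant at its lowest located minimum, by 2.6 kcal/mol. Last, in electronic energy in the gas phase, the change from B3LYP-D3(BJ)/def2-SVP to B3LYP-D3(BJ)/def2-TZVP//B3LYP-D3(BJ)/def2-SVP moves the barrier, counted from the reactant at its lowest located minimum, by 0.9 kcal/mol, which counts as about the same.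

Where the step leads is the final question. The path closes with a reaction energy in electronic energy between the minima at the two ends of the path at ωB97M-V/def2-TZVP//B3LYP-D3(BJ)/def2-SVP in the gas phase that comes to 13.4 kcal/mol. The path also shows a reaction energy in electronic energy between the minima at the two ends of the path at B3LYP-D3(BJ)/def2-SVP in the gas phase that comes to 14.7 kcal/mol. The separated molecules show a reaction energy in electronic energy between the separate, relaxed molecules of the two sides at ωB97M-V/def2-TZVP//B3LYP-D3(BJ)/def2-SVP in the gas phase that comes to 18.6 kcal/mol. The blind forecast of 12.0 kcal/mol for the reaction energy in electronic energy between the separate, relaxed molecules of the two sides at ωB97M-V/def2-TZVP//B3LYP-D3(BJ)/def2-SVP in the gas phase lies 6.6 kcal/mol under the calculated value.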